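`[H]/[N:9]=[CH:4]\C.C/[N:6]=[N:8]/[CH3:7]`

Let us draw the ring in which the bonds change: N9, C4, N6, N8, C7 and H7, six reacting atoms closed into a ring at the saddle point. The two molecules that come in are `[H]/N=C\C` and `C/N=N/C`, and with the labels on, the step reads `[H]/[N:9]=[CH:4]\C.C/[N:6]=[N:8]/[CH3:7]>>C[N:6]([N:8]=[CH2:7])[CH:4](C)[NH2:9]`.

We go round the ring bond by bond. N6-C4 forms, and that joins the two molecules. H7 sits on the methyl carbon C7 of the azo compound; C7-H7 breaks and H7-N9 forms, so the hydrogen ends on the imine nitrogen. Inside the azo compound, N6-N8 drops to a single bond and C7-N8 rises to a double bond. In the imine, C4-N9 drops to a single bond. What leaves the board is one molecule, `C=NN(C)C(C)N`.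

The saddle point and the minima on both sides of it are optimised at B3LYP-D3(BJ)/def2-SVP; each other level is a single point on those geometries. So we have two questions. How many kcal/mol does the barrier move when we keep the geometries and change the level? And which way does it move?

Here is our convention for the board: what follows is electronic energy at B3LYP-D3(BJ)/def2-SVP in the gas phase wherever nothing else is named, with each barrier counted from the separated molecules.

We take the shifts in turn, beginning with the level whose name stands closest to the geometry's own. The calculation finds that in electronic energy in the gas phase, the change from B3LYP-D3(BJ)/def2-SVP to B3LYP/def2-SVP//B3LYP-D3(BJ)/def2-SVP raises the barrier, counted from the separated molecules, by 6.2 kcal/mol. Then comes the third level, where in electronic energy in the gas phase, the change from B3LYP-D3(BJ)/def2-SVP to ωB97M-V/def2-TZVP//B3LYP-D3(BJ)/def2-SVP raises the barrier, counted from the separated molecules, by 9.9 kcal/mol.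

Now the barriers themselves, in the same order of levels. For the geometry's own level we write down a 19.9 kcal/mol barrier in electronic energy above the separated molecules at B3LYP-D3(BJ)/def2-SVP in the gas phase. Next to it goes a 26.2 kcal/mol barrier in electronic energy above the separated molecules at B3LYP/def2-SVP//B3LYP-D3(BJ)/def2-SVP in the gas phase. The third entry on the board is a 29.8 kcal/mol barrier in electronic energy above the separated molecules at ωB97M-V/def2-TZVP//B3LYP-D3(BJ)/def2-SVP in the gas phase.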